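The cyclopropyl member: `C1CC1[C:1]#[N+:9][O-:5].COC[C:3]#[CH:7]>>COC[c:3]1[o:5][n:9][c:1](C2CC2)[cH:7]1`

The methyl member: `C[C:1]#[N+:9][O-:5].COC[C:3]#[CH:7]>>COC[c:3]1[o:5][n:9][c:1](C)[cH:7]1`

Each of the two reactions drawn here, read from left to right, is a 1,3-dipolar cycloaddition of a nitrile oxide to an alkyne.

Same in both members: the alkyne and the reacting core. The alkyne is methyl propargyl ether, a terminal alkyne, with the hydrogen on C7 and the methoxymethyl group on C3. The other partner is a nitrile oxide: C1 is triply bonded to N9, and N9 is bonded to O5. N9 carries the formal positive charge and O5 the formal negative one. Two bonds form, C1-C7 and O5-C3, and they close a five-membered ring. No bond breaks as drawn. C1-N9 goes from a triple bond to a double bond of the ring, and C7-C3 does likewise.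

The one change is the group on C1, and C1 is itself a reacting atom, one end of the new C1-C7 bond. The cyclopropyl member has a three-membered carbon ring attached there through one of its carbons; the methyl member has a methyl group there. The products are the two matching isoxazoles, the ring running O5, N9, C1, C7, C3, with the group on C1 carried over unchanged.

At 1.0 kcal/mol or less a gap counts as too close to call; all barriers here are electronic energies from one level, B3LYP-D3(BJ)/def2-SVP; a barrier means, for both members, the height above the separated molecules; no structure is optimised anew in the solvent model: the geometries are the gas-phase ones.

In the gas phase the barrier is 8.1 kcal/mol for the cyclopropyl member and 9.3 kcal/mol for the methyl member; between the two lies a gap of 1.2 kcal/mol, the cyclopropyl member being the lower.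

In a conductor-like polarizable continuum model of acetonitrile one finds a barrier of 10.2 kcal/mol for the cyclopropyl member and of 11.3 kcal/mol for the methyl member, a gap of 1.1 kcal/mol with the cyclopropyl member as the lower.

With the change of medium the cyclopropyl member's barrier moves by +2.1 kcal/mol and the methyl member's by +2.0 kcal/mol; taken as the methyl member's barrier less the cyclopropyl member's, the gap is +1.2 kcal/mol in the gas phase and +1.1 kcal/mol in the conductor-like model of acetonitrile, a move of 0.1 kcal/mol.

Across 101 counted pairs of 82 reactions in this class, the sizes of the moves have these medians: 2.0 kcal/mol for a barrier, 0.3 kcal/mol for a gap; for eight of ten gaps the move is 0.9 kcal/mol or less; counted over the 51 pairs whose gap is called in the gas phase: the same order in the conductor-like model of acetonitrile in 43, the other order in none, too close to call in 8; this pair is one of those counted.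

For a further pair of this class, what the gap is in the gas phase serves as the estimate in the conductor-like model of acetonitrile, and eight of ten stay within 0.9 kcal/mol of that; the barriers themselves move at least twice as far: 2.0 kcal/mol in the median against 0.3 kcal/mol; none of these numbers says how accurate the continuum model is.

For this pair the gap's move is 0.1 kcal/mol: within the 0.9 kcal/mol that covers eight cases of ten; the pair's order holds: the cyclopropyl member has the lower barrier in the gas phase and in the conductor-like model of acetonitrile.

How often such an estimate holds was counted on some computed cases of the class; for further cases it may hold less often.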